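What can be read off the structures before any energy is asked for? The diene `CO[C:6]1=[CH:9]C[CH:8]=[CH:4]1` is a ring of five carbon atoms. C6 carries a methoxy group, C4 sits between C6 and C8, and the ends C9 and C8 are both joined to the one methylene carbon of the ring. In the partner `O=C/[CH:1]=[CH:7]/Cl`, C1 carries the aldehyde group and C7 carries chlorine, on opposite sides of the C7-C1 double bond.

Which bonds must change to reach `CO[C:6]1=[CH:4][C@H:8]2C[C@@H:9]1[C@H:7](Cl)[C@H:1]2C=O`? C9-C7 forms and C8-C1 forms. C9-C6 drops to a single bond, C4-C8 drops to a single bond, and C7-C1 drops to a single bond. C6-C4 rises to a double bond, with the methoxy group still on C6. The methylene carbon becomes a bridge between C8 and C9. At the saddle point the reacting atoms form a ring of six atoms; its shape is endo, and the aldehyde group is s-cis to the C7-C1 double bond.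

Where do the structures come from? The saddle point and the minima on both sides were optimised at B3LYP-D3(BJ)/def2-SVP in the gas phase. Every other level named below is a single point on those structures.

A sceptic then has questions. How high is the barrier, and how far does that number depend on the level at which it is quoted? What does the dispersion term contribute to it? What does the energy released look like from level to level?

A convention has to come before any number: unless something else is named, an energy here is an electronic energy at B3LYP-D3(BJ)/def2-SVP in the gas phase, and a barrier is counted from the separated molecules.

The dispersion term is taken by itself: at B3LYP-D3(BJ)/def2-SVP, in electronic energy, the D3(BJ) dispersion term lowers the barrier, counted from the separated molecules, by 11.0 kcal/mol.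

What does leaving the level of the geometry do? For one change of level, in electronic energy in the gas phase, the change from B3LYP-D3(BJ)/def2-SVP to M06-2X/def2-TZVP//B3LYP-D3(BJ)/def2-SVP raises the barrier, counted from the separated molecules, by 7.4 kcal/mol. For the other, in electronic energy in the gas phase, the change from B3LYP-D3(BJ)/def2-SVP to ωB97M-V/def2-TZVP//B3LYP-D3(BJ)/def2-SVP raises the barrier, counted from the separated molecules, by 7.8 kcal/mol.

With the shifts known, how high does the barrier itself stand at each level? The calculation finds that, keeping the structures of the saddle point and of the minima on both sides as B3LYP-D3(BJ)/def2-SVP gave them, the barrier in electronic energy above the separated molecules in the gas phase is 0.7 kcal/mol at B3LYP-D3(BJ)/def2-SVP, 11.7 kcal/mol at B3LYP/def2-SVP, 8.1 kcal/mol at M06-2X/def2-TZVP and 8.4 kcal/mol at ωB97M-V/def2-TZVP.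

What remains is the energy of the step as a whole, level by level in the same order. The level of the geometry yields a reaction energy of -29.7 kcal/mol in electronic energy between the separate, relaxed molecules of the two sides at B3LYP-D3(BJ)/def2-SVP in the gas phase. With the dispersion term left out, there is a reaction energy of -19.8 kcal/mol in electronic energy between the separate, relaxed molecules of the two sides at B3LYP/def2-SVP//B3LYP-D3(BJ)/def2-SVP in the gas phase. The next single point has a reaction energy of -28.5 kcal/mol in electronic energy between the separate, relaxed molecules of the two sides at M06-2X/def2-TZVP//B3LYP-D3(BJ)/def2-SVP in the gas phase. The closing entry is a reaction energy of -32.2 kcal/mol in electronic energy between the separate, relaxed molecules of the two sides at ωB97M-V/def2-TZVP//B3LYP-D3(BJ)/def2-SVP in the gas phase.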